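`C[C:4]1(C)O[C:2](O)=[CH:3][C:7]1=[O:6]`

Two methyl groups sit on C4, a hydroxyl group and a ring oxygen on C2, one hydrogen on C3 and the oxygen O6 on C7 in the step `C[C:4]1(C)O[C:2](O)=[CH:3][C:7]1=[O:6]>>C[C:4]1(C)O[C:2]1(O)[CH:3]=[C:7]=[O:6]`. The class of this step gathers steps that start from one molecule, drawn from two public data sets and recomputed at one level, in each of which, as here, a carbon-carbon bond forms, a carbon-carbon bond breaks, a carbon-carbon single bond becomes a double bond and a carbon-carbon double bond becomes a single bond. For the class it counts which bonds change and which of them share an atom, nothing else in the molecule; no member has more than 10 non-hydrogen atoms. The reactant is a five-membered ring of one oxygen atom and four carbon atoms. The ring oxygen links C4 to C2, C2 is doubly bonded to C3, C3 is singly bonded to C7, and a single bond from C7 to C4 closes the ring. C7 is a ketone carbon, with O6 as its carbonyl oxygen. C2 is an alkene carbon that carries two oxygen atoms, one in the hydroxyl group and one in the ring. C4 is a quaternary carbon that carries the ring oxygen and stands next to the ketone carbon. In the step, C4-C7 breaks and C4-C2 forms. C2-C3 drops to a single bond, and C7-C3 rises to a double bond. New in the product is a three-membered ring of C4, C2 and the oxygen atom that linked them in the reactant. C2 now bears four single bonds, and C3, C7 and O6 make up an open ketene unit on it. In this class one molecule passes through the saddle point; level, geometries and harmonic frequencies: B3LYP-D3(BJ)/def2-SVP, gas phase; both barriers count from the minimum at the reactant end of the path. Zero-point energy is what a molecule's vibrations keep at absolute zero; a barrier takes in its change from starting point to saddle point. This step's barrier goes from 77.0 kcal/mol in electronic energy to 74.2 kcal/mol with zero-point energy: by -2.8 kcal/mol. Four in five of 812 counted steps of the class show a correction from -3.5 kcal/mol to -1.4 kcal/mol, median -2.6 kcal/mol; this step's correction lies inside that range. With only the electronic barrier of a further step in hand: take off 2.6 kcal/mol, keep 1.2 kcal/mol as margin; at least four of five counted steps lay inside. Tried on this step: 77.0 kcal/mol with 2.6 kcal/mol taken off comes to 74.4 kcal/mol; the calculation gives 74.2 kcal/mol: 0.2 kcal/mol off, inside the margin.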